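The path begins at the alkoxide `CC(=O)C([O-])(C1CC1)C1CC1`, with all its bonds as drawn. With the reacting atoms labelled, the reaction as drawn is `C[C:3](=[O:1])[C@@:5](C1CC1)([O-:6])[CH:8]1CC1>>C[C@@:3]([O-:1])([C:5](C1CC1)=[O:6])[CH:8]1CC1`.

On the left, the carbinol carbon C5 carries the negatively charged oxygen O6, an unlabelled cyclopropyl ring, the ring carbon C8 of a second cyclopropyl ring, and the carbonyl carbon C3. C3 holds the double bond to O1 and a methyl group. On the right, C3 carries O1 as the charged oxygen, the methyl group, C8 and C5, while C5 is a carbonyl carbon bearing O6 and the unlabelled cyclopropyl ring. As drawn, from left to right, this step is an alpha-ketol rearrangement of an alkoxide, a carbon group passing from the carbinol carbon to the carbonyl carbon.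

Comparing the two sides, C5-C8 breaks and C8-C3 forms, so the cyclopropyl ring of C8 changes its point of attachment and remains a three-membered ring. O6-C5 rises to a double bond, and C3-O1 drops to a single bond. The negative charge is drawn on O6 at the left and on O1 at the right. The methyl group on C3 and the unlabelled cyclopropyl ring on C5 stay on their carbons.

Energies are given in electronic energy at B3LYP-D3(BJ)/ma-def2-SVP (with p functions on hydrogen) in a conductor-like polarizable continuum model of water, unless something else is named, and a barrier is counted from the minimum at the reactant end of the path; the geometries were optimised in that medium too. By bond order is meant the Wiberg bond order in the IAO basis, by charge the IAO charge.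

The atom to look at is C8, shared by C5-C8 and C8-C3: at 26% of the stretch of the path in which the bonds change the electronic energy at B3LYP-D3(BJ)/ma-def2-SVP (with p functions on hydrogen) in a conductor-like polarizable continuum model of water is 12.7 kcal/mol above the minimum at the reactant end of the path, with C8-C3 at 2.26 Å (bond order 0.11), C5-C8 at 1.78 Å (0.71).

Where does the transition state lie? The transition state comes at 49% of the stretch of the path in which the bonds change. Judged by how far the bond changes have come at the transition state, 46% on average (under 40% early, over 60% late), the transition state is central; the per cent of the stretch says where it lies on the way, which is another measure.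

How high does it stand? The calculation gives a barrier of 18.4 kcal/mol in electronic energy above the minimum at the reactant end of the path at B3LYP-D3(BJ)/ma-def2-SVP (with p functions on hydrogen) in a conductor-like polarizable continuum model of water. Beside it stands a barrier of 21.0 kcal/mol in electronic energy above the minimum at the reactant end of the path at ωB97M-V/def2-TZVP//B3LYP-D3(BJ)/ma-def2-SVP (with p functions on hydrogen) in a conductor-like polarizable continuum model of water.

Which of the two bonds has come further at the transition state? C5-C8 is further along than C8-C3 at the transition state.

Do C5-C8 and C8-C3 change together or one after the other? Along the path C8-C3 lags behind C5-C8. Each bond has its own place on the way: C5-C8 is half changed at 43% of the stretch of the path in which the bonds change, and C8-C3 is half changed at 62% of that stretch. The path has a single stage.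

The atom to look at next is C3, bonded to O1 and the methyl group: at 76% of the stretch of the path in which the bonds change the electronic energy at B3LYP-D3(BJ)/ma-def2-SVP (with p functions on hydrogen) in a conductor-like polarizable continuum model of water is 10.4 kcal/mol above the minimum at the reactant end of the path, with C8-C3 at 1.81 Å (bond order 0.68), C5-C8 at 2.22 Å (0.12).

At 76% of that stretch the path is not yet at its end: the energy there lies 14.3 kcal/mol above the minimum at the product end of the path. The step has a -3.9 kcal/mol reaction energy in electronic energy between the minima at the two ends of the path at B3LYP-D3(BJ)/ma-def2-SVP (with p functions on hydrogen) in a conductor-like polarizable continuum model of water.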